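`COC(=O)[CH:7]=[N+:5]=[N-:1].COC[C:9]#[C:6]C`

Five atoms make up the ring in which the bonds change, C7, N5 and N1 on one side and C6 and C9 on the other, and the labels in the reaction mark them: `COC(=O)[CH:7]=[N+:5]=[N-:1].COC[C:9]#[C:6]C>>COC[C:9]1=[C:6](C)[C@@H:7](C(=O)OC)[N:5]=[N:1]1`. As drawn, from left to right, this step is a 1,3-dipolar cycloaddition of a diazo compound to an alkyne. In the diazo compound C7 carries a hydrogen and the ester group and is double-bonded to N5, which bears the formal positive charge; N5 is double-bonded in turn to the terminal N1, which bears the formal negative charge. In the alkyne a triple bond joins C6 and C9; C6 carries a methyl group and C9 a methoxymethyl group. Two bonds form, C7-C6 and N1-C9, and each joins an end of the chain of C7, N5 and N1 to an end of the triple bond. C7-N5 drops to a single bond. C6-C9 is triple on the left of the arrow and double on the right. N5-N1 is drawn double on both sides of the arrow. The product is a ring of five atoms with one carbon-carbon double bond and one nitrogen-nitrogen double bond. In the product C7 carries four different groups: the hydrogen, the ester group, N5 and C6.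

For the path between these structures, here the level is B3LYP-D3(BJ)/def2-SVP in the gas phase, energies are told in electronic energy and a barrier is measured from the complex of the two partners, save where something else is named. For the bonds, bond orders are Wiberg bond orders in the IAO basis. The pairs to watch are C7 with C6 and N1 with C9: the point at 2% of the stretch of the path in which the bonds change has an electronic energy at B3LYP-D3(BJ)/def2-SVP in the gas phase of 16.8 kcal/mol above the complex of the two partners, with 2.64 Å for C7-C6 (bond order 0.06), 2.53 Å for N1-C9 (0.06). Where does the transition state lie? The transition state lies at 33% of the stretch of the path in which the bonds change. How high does it stand? The calculation gives a barrier that comes to 25.1 kcal/mol above the complex of the two partners, in electronic energy at B3LYP-D3(BJ)/def2-SVP in the gas phase. Beside it stands a barrier that comes to 26.3 kcal/mol above the complex of the two partners, in electronic energy at ωB97M-V/def2-TZVP//B3LYP-D3(BJ)/def2-SVP in the gas phase. How far have the two forming bonds come at that point? The two forming bonds have made 28% of their change in bond order at the transition state, on average: by that measure (under 40% early, over 60% late) it is early; where it lies on the way, in per cent of the stretch, is another measure. The path runs in one stage.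

The same pairs of atoms, C7 with C6 and N1 with C9, are the ones to read at the next point: the point at 96% of the stretch of the path in which the bonds change has an electronic energy at B3LYP-D3(BJ)/def2-SVP in the gas phase of 22.1 kcal/mol below the complex of the two partners, with 1.56 Å for C7-C6 (bond order 0.96), 1.55 Å for N1-C9 (0.99). From the point at 96% of that stretch the energy has 14.5 kcal/mol yet to fall to the minimum at the product end of the path. The step has a -36.6 kcal/mol reaction energy between the minima at the two ends of the path, in electronic energy at B3LYP-D3(BJ)/def2-SVP in the gas phase.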